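`C=C1C[O:8][C:2](=O)[O:1][C:4]1=C`

The bonds change in a ring of four atoms at the saddle point, C4, O1, C2 and O8, and the reaction as drawn is `C=C1C[O:8][C:2](=O)[O:1][C:4]1=C>>C=C1C[O:8][C:4]1=C.O=[C:2]=[O:1]`. A carbon-oxygen bond forms, two carbon-oxygen bonds break and a carbon-oxygen single bond becomes a double bond: this pattern the step shares with the other members of its class, steps that start from one molecule, all from two public data sets, all recomputed at one level. For the class it counts which bonds change and which of them share an atom, nothing else in the molecule; no member has more than 10 non-hydrogen atoms.

The reactant `C=C1C[O:8][C:2](=O)[O:1][C:4]1=C` is a cyclic carbonate, a six-membered ring of four carbons and two oxygens. C2 is the carbonate carbon: it carries a doubly bonded oxygen outside the ring and has O1 and O8 as its ring neighbours. O1 links C2 to C4, a ring carbon with a double bond to a methylene end outside the ring. O8 links C2 to a ring methylene group. This methylene group and C4 are both bonded to the sixth ring atom, a carbon with its own double bond to a methylene end outside the ring. In the step, C4-O1 breaks, C2-O8 breaks and the new bond C4-O8 forms, while C2-O1 rises to a double bond. The product `C=C1C[O:8][C:4]1=C` is a four-membered ring of three carbons and one oxygen, in which C4 now bears O8. C2 and O1 end up in carbon dioxide, `O=[C:2]=[O:1]`, where C2 bears two doubly bonded oxygens.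

In this class one molecule passes through the saddle point; level, geometries and harmonic frequencies: B3LYP-D3(BJ)/def2-SVP, gas phase; both barriers count from the minimum at the reactant end of the path. Zero-point energy is what a molecule's vibrations keep at absolute zero; a barrier takes in its change from starting point to saddle point. This step's barrier is 73.2 kcal/mol in electronic energy and 69.9 kcal/mol with zero-point energy: a correction of -3.3 kcal/mol. Among 110 steps of this class the correction runs from -3.4 kcal/mol to -1.6 kcal/mol in four cases of five, with -2.7 kcal/mol as its median; the step told here lies inside that range. Taking 2.7 kcal/mol off the electronic barrier of each of these steps gave the one with zero-point energy to within 1.1 kcal/mol in at least four cases in five: the margin to keep. Checked on this step itself: 70.5 kcal/mol from the rule, 69.9 kcal/mol from the calculation, a distance of 0.6 kcal/mol, inside the margin.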